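The two reactants are `C[C:2](O)=[O:11]` and `O=[C:4]([NH2:6])[CH3:7]`. In the acid, C2 carries a methyl group, a hydroxyl group and the carbonyl oxygen O11. In the amide, C4 carries the methyl group C7, a carbonyl oxygen and the nitrogen N6, which bears the hydrogen H6. The labels belong to each channel's own drawing, and the same molecules are numbered afresh below.

Channel 2 is drawn as `C[C:2](O)=[O:11].O=[C:4]([NH2:6])[CH3:7]>>O=[C:4]=[NH:6].C[C:2](O)([OH:11])[CH3:7]`. Here C2-C7 forms and O11-H6 forms, while C7-C4 breaks and N6-H6 breaks. C4-N6 rises to a double bond, and C2-O11 drops to a single bond. The reacting atoms form a ring of six atoms at the transition state, and the product side holds two molecules, `N=C=O` and `CC(C)(O)O`.

Channel 1 is drawn as `C[C:4](N)=[O:5].O=[C:2](O)[CH3:10]>>C[C:4](N)([O:5][C:2](=O)O)[CH3:10]`. In this drawing the amide carbon is C4 and its oxygen is O5, while the acid carbon is C2 and its methyl group is C10. Here C4-C10 forms and C2-O5 forms, C10-C2 breaks, and C4-O5 drops to a single bond. The reacting atoms form a ring of four atoms at the transition state, and the product side is one molecule, `CC(C)(N)OC(=O)O`. The fork is plain in the drawings: in channel 2 a methyl group bonded to the amide carbon in the reactant is bonded to the acid carbon in the product, and channel 1 has the reverse.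

The forecaster reasoned that channel 1 would have a compact transition state with a strongly bent methyl group. It reasoned that the acid carbon would have to hold the departing methyl group without any compensating push. The forecaster thought that nothing in that transition state would gain delocalization. For channel 2 the forecaster reasoned that the proton transfer would help at both ends. The nitrogen losing its hydrogen should feed electrons into C4. The oxygen receiving the proton should make C2 a better acceptor for the methyl group. The forecaster thought that the larger cyclic arrangement would be less demanding. The forecaster expected that channel 2 would have the lower barrier.

Unless something else is named, an energy here is an electronic energy at B3LYP-D3/TZVP in the gas phase, and a barrier is counted from the separate reactants, each as the data set optimised it on its own. The energies are the RGD1 data set's own, at B3LYP-D3/TZVP; the set assigned each saddle point to its reaction with a trained classifier and reports no path followed from any of them at a DFT level; bond orders and charges are ours, at B3LYP-D3(BJ)/def2-SVP on the data set's geometries. The blind forecast that channel 2 would have the lower barrier does not hold: the barrier in electronic energy at B3LYP-D3/TZVP in the gas phase (above the separate reactants, each as the data set optimised it on its own) on channel 1, 76.9 kcal/mol, and that on channel 2, 76.9 kcal/mol, are about the same.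

The barrier in electronic energy at B3LYP-D3/TZVP in the gas phase (above the separate reactants, each as the data set optimised it on its own) of channel 2 and that of channel 1 lie 0.0 kcal/mol apart, which counts as about the same. No winner is named among these channels: the data set holds further channels from this reactant that are not told here.

On the products: the reaction energy in electronic energy at B3LYP-D3/TZVP in the gas phase (between the molecules of the two sides, each as the data set optimised it on its own) on channel 1, -4.4 kcal/mol, is lower than that on channel 2, 16.5 kcal/mol.

Now the transition states. By bond order is meant the Wiberg bond order in the IAO basis, at B3LYP-D3(BJ)/def2-SVP on the data set's geometries. On the two forming bonds of channel 2: C2-C7 has made 45% of its change in bond order at the transition state of channel 2, and O11-H6 has made 69% of its change in bond order. On its two breaking bonds: C7-C4 has made 60% of its change in bond order, and N6-H6 has made 70% of its change in bond order. On average the four forming and breaking bonds stand at 61% of their change in bond order. Within this saddle point, O11-H6 is further along than C2-C7 at the transition state of channel 2, and at the transition state of channel 2, N6-H6 is further along than C2-C7. The transition state of channel 2 is late.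

Turning to channel 1, C4-C10 has made 27% of its change in bond order at the transition state of channel 1, and C2-O5 has made 68% of its change in bond order. On its breaking bond: C10-C2 has made 57% of its change in bond order. On average the three forming and breaking bonds stand at 51% of their change in bond order. For its two forming bonds, at the transition state of channel 1, C4-C10 is less advanced than C2-O5. The transition state of channel 1 is central.

On synchronicity across the two channels: the synchronicity at the transition state of channel 1, 0.77, is smaller than that at the transition state of channel 2, 0.91.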